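Which pairing of the ends of `CCC/C(C)=[S+]/[O-]` with the two carbons of `C#CCC(=O)OC` has the smaller barrier, and in what do the two transition states differ?

In `CCC/[C:1](C)=[S+:4]/[O-:7]` the carbon C1 carries a propyl group and a methyl group and is double-bonded to S4. S4 also bears O7, and O7 holds the negative formal charge. In `COC(=O)C[C:6]#[CH:5]` the triple bond runs between C6 and the terminal carbon C5. C5 bears a hydrogen atom, while C6 bears a methylene group that leads on to a methyl ester. C1 and O7 are the two ends of the three-atom unit, and they can add across the triple bond to close a five-membered ring in which S4 and O7 are neighbours.

The fork lies in the pairing. One path is named substituted carbon at carbon: C6, the alkyne carbon with the substituent, bonds to C1. It is drawn `CCC/[C:1](C)=[S+:4]/[O-:7].COC(=O)C[C:6]#[CH:5]>>CCC[C@:1]1(C)[S:4][O:7][CH:5]=[C:6]1CC(=O)OC`. There C1-C6 and O7-C5 form, and the product is `CCC[C@:1]1(C)[S:4][O:7][CH:5]=[C:6]1CC(=O)OC`. The other path is named substituted carbon at oxygen: C6 bonds to O7. It is drawn `CCC/[C:1](C)=[S+:4]/[O-:7].COC(=O)C[C:6]#[CH:5]>>CCC[C@:1]1(C)[S:4][O:7][C:6](CC(=O)OC)=[CH:5]1`. There C1-C5 and O7-C6 form, and the product is `CCC[C@@:1]1(C)[CH:5]=[C:6](CC(=O)OC)[O:7][S:4]1`. On each path C1-S4 drops to a single bond, and the triple bond ends as a double bond.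

The forecaster reasoned that two substituted centres would get in each other's way in C1-C6. The forecaster thought that pairing C1 with the bare C5 would keep the groups apart. The forecaster argued that C1 would be the electrophilic end of the dipole and that O7 would be the nucleophilic end. The forecaster assumed that C5 would carry the larger share of the donor orbital. The forecaster reasoned that this electronic match would also pair C1 with C5 and O7 with C6. The forecaster expected that the substituted carbon at oxygen path would have the lower barrier. The forecaster judged that the methylene arm would perturb the triple bond weakly and that the gap between the barriers would be real yet limited.

Barriers are counted from the separated molecules; unless something else is named they are given in electronic energy, in the gas phase, at ωB97M-V/def2-TZVP//B3LYP-D3(BJ)/def2-SVP. Turning to the two barriers, the blind forecast that the substituted carbon at oxygen path would have the lower barrier holds: the barrier in electronic energy above the separated molecules at ωB97M-V/def2-TZVP//B3LYP-D3(BJ)/def2-SVP in the gas phase on the substituted carbon at carbon path, 25.5 kcal/mol, is higher than that on the substituted carbon at oxygen path, 22.0 kcal/mol. The blind forecast of 2.5 kcal/mol for the gap by which the substituted carbon at oxygen path would lie below the other, both barriers taken in electronic energy above the separated molecules at ωB97M-V/def2-TZVP//B3LYP-D3(BJ)/def2-SVP in the gas phase, came out 1.0 kcal/mol too small, which counts as a hit.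

How far have the bonds come at the two transition states? By bond order is meant the Wiberg bond order in the IAO basis, at B3LYP-D3(BJ)/def2-SVP. On each path the reacting atoms form a ring of five atoms at the transition state. On the substituted carbon at carbon path the bonds in question are C1-C6 and O7-C5. C1-C6 has made 32% of its change in bond order at the transition state of the substituted carbon at carbon path, and O7-C5 has made 31% of its change in bond order. C1-C6 and O7-C5 are about equally far along at the transition state of the substituted carbon at carbon path, and the same transition state has a synchronicity of 1.00 at the transition state of the substituted carbon at carbon path.

The bonds in question on the substituted carbon at oxygen path are C1-C5 and O7-C6. C1-C5 has made 38% of its change in bond order at the transition state of the substituted carbon at oxygen path, and O7-C6 has made 25% of its change in bond order. That transition state has a synchronicity of 0.79 at the transition state of the substituted carbon at oxygen path.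

With both paths laid out, the comparison can be stated. The substituted carbon at oxygen path is favoured over the substituted carbon at carbon path, of the paths computed, and the barrier in electronic energy above the separated molecules at ωB97M-V/def2-TZVP//B3LYP-D3(BJ)/def2-SVP in the gas phase of the substituted carbon at carbon path lies 3.5 kcal/mol above that of the substituted carbon at oxygen path.

Next come the forming bonds taken as a pair: the mean share of their change in bond order that the two forming bonds have made at the transition state of the substituted carbon at oxygen path, 31%, and that at the transition state of the substituted carbon at carbon path, 32%, are about the same. On the balance between the two bonds, the synchronicity at the transition state of the substituted carbon at oxygen path, 0.79, is smaller than that at the transition state of the substituted carbon at carbon path, 1.00. As for the place of the saddle point on the path, the transition state is early in both paths. The two products enter through the reaction energies: the reaction energy in electronic energy between the separate, relaxed molecules of the two sides at ωB97M-V/def2-TZVP//B3LYP-D3(BJ)/def2-SVP in the gas phase on the substituted carbon at carbon path, -49.8 kcal/mol, is higher than that on the substituted carbon at oxygen path, -51.3 kcal/mol. The closing comparison concerns the energies at the level used for the geometries: the barrier in electronic energy above the separated molecules at B3LYP-D3(BJ)/def2-SVP in the gas phase on the substituted carbon at oxygen path, 11.7 kcal/mol, is lower than that on the substituted carbon at carbon path, 14.6 kcal/mol.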